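The propyl member: `CCC[C@@H:9](C)[C:2](=O)[CH:5]=[N+:6]=[N-:8]>>CCC[C@@H:9](C)[CH:5]=[C:2]=O.[N:6]#[N:8]`. The 1,3-dioxolan-2-yl member: `C[C@@H:9](C1OCCO1)[C:2](=O)[CH:5]=[N+:6]=[N-:8]>>C[C@@H:9](C1OCCO1)[CH:5]=[C:2]=O.[N:6]#[N:8]`. One class holds both reactions shown: taken from left to right as drawn, either one is a Wolff rearrangement.

Same in both reactions: one labelled skeleton of C9, C2, C5, N6 and N8, with a methyl group and a hydrogen on C9 and the oxygen on C2. The left-hand side is one molecule, a diazo ketone: C9 is bonded to the carbonyl carbon C2, C2 to C5, and C5, which carries one hydrogen, to N6, with N8 at the end of the chain. The right-hand side is two molecules: a ketene, where C9 is bonded to C5 and the oxygen ends the chain through C2, and dinitrogen, made of N6 and N8. New on the right-hand side is the C9-C5 bond. Gone are C9-C2 and C5-N6. C2-C5 rises to a double bond, and N6-N8 rises to a triple bond. The one thing changed between the members is the group on C9: a propyl group in the propyl member, a 1,3-dioxolan-2-yl group in the 1,3-dioxolan-2-yl member. The 1,3-dioxolan-2-yl group is a five-membered ring with two oxygens, attached through the ring carbon between them. On both sides the group sits directly on C9, an atom whose bonds change, so it stands next to C2 on the left-hand side and next to C5 on the right-hand side.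

Reaction energies are ranked with their signs, the more negative being the lower, and not ranked at 1.0 kcal/mol or less apart; only the level changes; the reaction energies stay electronic and in the gas phase; a reaction energy is, for both members, the difference between the separate, relaxed molecules of the two sides, left-hand side subtracted from right-hand side; at neither level is a structure relaxed again: reactants and products stand as optimised at B3LYP-D3(BJ)/def2-SVP. At B3LYP-D3(BJ)/def2-SVP the propyl member shows a reaction energy of -21.5 kcal/mol, the 1,3-dioxolan-2-yl member one of -23.1 kcal/mol; the two differ by 1.6 kcal/mol, with the 1,3-dioxolan-2-yl member the lower. The propyl member's reaction energy at ωB97M-V/def2-TZVP amounts to -32.4 kcal/mol, the 1,3-dioxolan-2-yl member's to -35.0 kcal/mol: a difference of 2.6 kcal/mol, and the 1,3-dioxolan-2-yl member lies lower. The difference, the 1,3-dioxolan-2-yl member's reaction energy less the propyl member's, is what a formal exchange would cost or give: the 1,3-dioxolan-2-yl member's reaction forwards together with the propyl member's backwards. The shifts from B3LYP-D3(BJ)/def2-SVP to ωB97M-V/def2-TZVP are -10.9 kcal/mol (the propyl member) and -11.9 kcal/mol (the 1,3-dioxolan-2-yl member); the difference between the two changes by 1.0 kcal/mol, from -1.6 kcal/mol to -2.6 kcal/mol. From 108 reactions of this class 135 pairs were formed and counted: by size, reaction energies shift by 11.5 kcal/mol in the median and differences change by 0.3 kcal/mol; eight in ten differences change by no more than 0.9 kcal/mol; ranking is possible at B3LYP-D3(BJ)/def2-SVP for 63 pairs: at ωB97M-V/def2-TZVP the ranking comes out the same in 55, opposite in none, too close to call in 8; that count includes this pair. In the case of one more pair from this class, carry the difference at B3LYP-D3(BJ)/def2-SVP over unchanged; eight times out of ten the difference at ωB97M-V/def2-TZVP lies within 0.9 kcal/mol of that; the ranking is kept in 55 of 63 ranked pairs; one reaction energy alone shifts by 11.5 kcal/mol in the median, at least double the 0.3 kcal/mol of a difference; the counts compare one setting with the other and give no verdict on either level. This pair: a change of 1.0 kcal/mol in the difference, outside the 0.9 kcal/mol that covers eight pairs in ten; at B3LYP-D3(BJ)/def2-SVP as at ωB97M-V/def2-TZVP, the lower reaction energy belongs to the 1,3-dioxolan-2-yl member.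

How often such an estimate holds was counted on some computed cases of the class; for further cases it may hold less often.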